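Start with the drawing, which is all you need for now: `O=C[C:4]([CH:7]=[CH2:5])=[CH2:9].c1ccc([CH:6]=[S:3])cc1>>O=C[C:4]1=[CH:7][CH2:5][S:3][C@@H:6](c2ccccc2)[CH2:9]1`. What sits on the reacting atoms? C4 carries the aldehyde group and stands between two double bonds: one runs to the methylene end C9, and the other runs from its neighbour C7 to the methylene end C5. On the other partner, C6 carries the phenyl ring and is joined to S3 by a double bond. Which bonds change? C9-C6 forms, and C5-S3 forms. C4-C7 rises to a double bond, while C9-C4, C7-C5 and C6-S3 each drop to a single bond. The product is a six-membered ring that holds sulfur. As drawn, from left to right, this step is a hetero-Diels-Alder reaction of a diene with a thiocarbonyl compound. The transition state in this calculation is exo, with phenyl as the reference group.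

So what is open? How high is this saddle point, and what do you mean when you say "the barrier"? Which kind of energy do you quote, and where do you put the zero?

Let us fix a convention: energies are given in electronic energy at ωB97M-V/def2-TZVP//B3LYP-D3(BJ)/def2-SVP in the gas phase and a barrier is counted from the separated molecules, unless something else is named. On that footing, the step has an 8.2 kcal/mol barrier in electronic energy above the separated molecules at ωB97M-V/def2-TZVP//B3LYP-D3(BJ)/def2-SVP in the gas phase. Now walk through the kinds of energy. Zero-point energy comes in next, and here you find a 9.2 kcal/mol barrier in electronic energy with zero-point energy above the separated molecules at ωB97M-V/def2-TZVP//B3LYP-D3(BJ)/def2-SVP in the gas phase. With enthalpy, the calculation arrives at an 8.7 kcal/mol barrier in enthalpy above the separated molecules at ωB97M-V/def2-TZVP//B3LYP-D3(BJ)/def2-SVP in the gas phase.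

What is a free energy of activation? It is the height of the transition state over its starting state with thermal motion at a given temperature counted in, and transition-state theory connects that height to a rate constant.

The saddle point then stands at a 22.1 kcal/mol barrier in free energy (harmonic, 1 atm) above the separated molecules at ωB97M-V/def2-TZVP//B3LYP-D3(BJ)/def2-SVP in the gas phase. Seen as a shift, the barrier, counted from the separated molecules, rises by 13.9 kcal/mol when free energy (harmonic, 1 atm) takes the place of electronic energy at B3LYP-D3(BJ)/def2-SVP in the gas phase. Give the low modes their own treatment, and you reach a 23.2 kcal/mol barrier in free energy (low modes after Grimme, 1 atm) above the separated molecules at ωB97M-V/def2-TZVP//B3LYP-D3(BJ)/def2-SVP in the gas phase. Now switch the standard state, and the harmonic treatment yields a 20.2 kcal/mol barrier in free energy (harmonic, 1 M) above the separated molecules at ωB97M-V/def2-TZVP//B3LYP-D3(BJ)/def2-SVP in the gas phase. The low-mode treatment at that standard state yields a 21.3 kcal/mol barrier in free energy (low modes after Grimme, 1 M) above the separated molecules at ωB97M-V/def2-TZVP//B3LYP-D3(BJ)/def2-SVP in the gas phase.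

And the starting point? Take the second zero, and the step has a 12.2 kcal/mol barrier in electronic energy above the complex of the two partners at ωB97M-V/def2-TZVP//B3LYP-D3(BJ)/def2-SVP in the gas phase. In free energy, the same complex gives a 15.0 kcal/mol barrier in free energy (harmonic, 1 atm) above the complex of the two partners at ωB97M-V/def2-TZVP//B3LYP-D3(BJ)/def2-SVP in the gas phase. How far apart do the two zeros lie? Counted from the complex of the two partners the barrier in electronic energy at B3LYP-D3(BJ)/def2-SVP in the gas phase is 5.4 kcal/mol higher than counted from the separated molecules. Keep basis-set superposition in mind: with a double-zeta basis, partners that sit close use each other's basis functions, so the complex and the saddle point both come out a few kcal/mol too low relative to the separated molecules.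

Where does the step lead? The path ends with a reaction energy of -32.0 kcal/mol in electronic energy between the minima at the two ends of the path at B3LYP-D3(BJ)/def2-SVP in the gas phase. The calculation also finds a reaction energy of -37.0 kcal/mol in electronic energy between the minima at the two ends of the path at ωB97M-V/def2-TZVP//B3LYP-D3(BJ)/def2-SVP in the gas phase.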